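The bonds to be made and broken are named by the atom labels of the reaction as drawn: `O=[c:3]1[o:4][n:9][c:7](-[c:8]2ccc(-c3cccnc3)nc2)[o:1]1>>O=[C:3]=[O:4].c1cncc(-c2cc[c:8]([N:9]=[C:7]=[O:1])cn2)c1`. As drawn, from left to right, this step is a loss of carbon dioxide from a dioxazolone to an isocyanate (the Lossen type). On the left stands one molecule, `O=[c:3]1[o:4][n:9][c:7](-[c:8]2ccc(-c3cccnc3)nc2)[o:1]1`, whose five-membered ring of two carbons, two oxygens and one nitrogen is attached by a single bond to a pyridine ring. On the right stand two molecules: carbon dioxide, `O=[C:3]=[O:4]`, and the isocyanate, `[O:1]=[C:7]=[N:9][c:8]1ccc(-c2cccnc2)nc1`. The new bond is C8-N9: C8, a carbon of the pyridine ring, is bonded to C7 on the left and to N9 on the right. C8-C7 breaks. Inside the five-membered ring, N9-O4 breaks and C3-O1 breaks, and these two cuts take C3 and O4 out of the ring, along with the carbonyl oxygen on C3. Those three atoms make up the carbon dioxide, in which O4-C3 rises to a double bond. N9, C7 and O1 remain linked as a chain and form the isocyanate group, in which C7-O1 rises to a double bond. C8 lies one atom removed from the nitrogen of its pyridine ring. Para to C8 in that ring, next to the ring nitrogen, a second pyridine ring is attached through a carbon one atom removed from its own nitrogen. None of the atoms C3, O4, N9, C7, O1 and C8 carries a hydrogen on either side. Throughout this class one molecule becomes two; for both reaction energies the reactant side's energy is taken off the product side's: a difference between the separate, relaxed molecules of the two sides; energies, geometries and harmonic frequencies alike come from B3LYP-D3(BJ)/def2-SVP, gas phase. This step's reaction energy: -41.7 kcal/mol in electronic energy, -44.4 kcal/mol with zero-point energy; the correction is -2.7 kcal/mol. Every vibration keeps some energy even at absolute zero, its zero-point energy; one molecule ends as two, so some vibrations have turned into free motion, and the product side holds less zero-point energy. Across all classes, over 8,144 computed steps in which one molecule becomes two (none larger than 24 non-hydrogen atoms), around a median of -3.8 kcal/mol, four in five of the corrections lie from -5.0 kcal/mol to -2.4 kcal/mol; for a step whose class is not counted, that gives: electronic reaction energy less 3.8 kcal/mol, margin 1.4 kcal/mol. Within the class, over 256 counted steps, the correction has its median at -2.6 kcal/mol; -2.8 kcal/mol to -2.5 kcal/mol holds four of five; this step lies inside that range. For a further step of the class: take 2.6 kcal/mol off its electronic reaction energy to obtain the one with zero-point energy; margin 0.2 kcal/mol, as far as that range reaches from the median; it is the correction's spread that the margin measures: how accurate the reaction energy is at this level is another matter. For this step the count of molecules alone leads to -45.5 kcal/mol, the calculation to -44.4 kcal/mol: a gap of 1.1 kcal/mol, inside the count's margin of 1.4 kcal/mol. By the class's median, -41.7 kcal/mol less 2.6 kcal/mol, the estimate for this step is -44.3 kcal/mol: a gap of 0.1 kcal/mol to the computed -44.4 kcal/mol, inside the class's margin of 0.2 kcal/mol; of the two the class's rule lands nearer.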